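Notes to self on a four-membered ring closure. What the forecaster could see: the drawn structures, the list of bonds that change, the level and the medium. What it could not see: any number of the calculation.

The reaction is `C[C:1](C)=[N:7][C:2](N)=[C:3](C)C>>C[C:1]1(C)[N:7]=[C:2](N)[C:3]1(C)C`. The reactant `C[C:1](C)=[N:7][C:2](N)=[C:3](C)C` is an open chain running C1, N7, C2, C3. C1 and C3 each carry two methyl groups, and C2 carries the amino group. In the product `C[C:1]1(C)[N:7]=[C:2](N)[C:3]1(C)C` these four atoms make up a ring. C1-C3 forms. C2-C3 drops to a single bond, C2-N7 rises to a double bond, and C1-N7 drops to a single bond. The reacting atoms at the transition state form a ring of four atoms.

Now the forecast. The forecaster reasoned that the two chain ends would have to twist toward each other to overlap end-on. It reasoned that a small ring should cost energy, so that the closure would run against the energy. The forecaster thought that the saddle point should carry much of that cost. The forecaster argued that the termini would have to come close before the new overlap could pay for the lost conjugation, and it reasoned that the ring should therefore be almost shut at the saddle point. The four methyl groups were expected to get in each other's way as the ends rotate, which should push the barrier up further. The forecaster thought that the amino group would give C3 some nucleophilic character toward C1, and it judged that this would help the closure a bit. From this it guessed a barrier, a length for the new bond at the saddle point, and a position for the transition state.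

Now the calculation, bookkeeping up front: bond orders are Wiberg bond orders in the IAO basis and charges are IAO charges, at B3LYP-D3(BJ)/def2-SVP on the data set's geometries. At the saddle point the calculation gives C1-C3 measuring 2.25 Å at the transition state and a bond order of 0.45 for C1-C3. On how far that bond has come: C1-C3 stands at 47% of its change in bond order. Around the ring the calculation gives a bond order of 1.23 for C2-C3, a bond order of 1.44 for C2-N7 and a bond order of 1.31 for C1-N7. For the two ends it gives a charge of -0.09 e on C3 and a charge of 0.21 e on C1.

For the energies, the convention: energies are given in electronic energy at B3LYP-D3/TZVP in the gas phase, unless something else is named, and a barrier is counted from the reactant as the data set optimised it on its own. Bond orders and charges are ours, at B3LYP-D3(BJ)/def2-SVP on the geometries of the RGD1 data set; the energies are that set's own, at B3LYP-D3/TZVP; the set assigned the saddle point to this reaction with a trained classifier, and it reports no path followed from it at a DFT level. The calculation gives a barrier of 36.5 kcal/mol in electronic energy at B3LYP-D3/TZVP in the gas phase (above the reactant as the data set optimised it on its own). Between the two sides it gives a 2.4 kcal/mol reaction energy in electronic energy at B3LYP-D3/TZVP in the gas phase (between the molecules of the two sides, each as the data set optimised it on its own). For the way back it gives a 34.1 kcal/mol reverse barrier in electronic energy at B3LYP-D3/TZVP in the gas phase (above the product as the data set optimised it on its own).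

The verdicts, item by item. On the barrier: the blind forecast of 36.0 kcal/mol for the barrier in electronic energy at B3LYP-D3/TZVP in the gas phase (above the reactant as the data set optimised it on its own) lies 0.5 kcal/mol under the calculated value and counts as a hit. On the new bond: the blind forecast of 2.10 Å for C1-C3 at the transition state is 0.15 Å shorter than the calculated value and counts as a hit. On the position of the saddle point: the blind forecast that the transition state would be late does not hold: the saddle point is central.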